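`C[C:2](=O)[C@:5]1(C)[CH:9]=[CH:6][C:8](C(F)(F)F)=[CH:4]1`

Note for later, the reacting atoms as drawn: an acetyl group and a methyl group share C5, and a trifluoromethyl group sits on C8, right beside C4, in `C[C:2](=O)[C@:5]1(C)[CH:9]=[CH:6][C:8](C(F)(F)F)=[CH:4]1>>C[C:2](=O)[C@@H:4]1[C:5](C)=[CH:9][CH:6]=[C:8]1C(F)(F)F`. As drawn, from left to right, this step is a [1,5]-sigmatropic shift of an acyl group around a cyclopentadiene ring. The reactant is a five-membered carbon ring. From C5 the ring goes C9, C6, C8, C4 and back to C5. C5 is the one ring atom with four single bonds and no hydrogen, and it is the stereocentre as drawn. Its two ring neighbours are C9 and C4, each carrying one hydrogen. C6 carries one hydrogen as well, and C8 carries the trifluoromethyl group in place of one. The ring has two double bonds, one between C6 and C9 and one between C4 and C8. C2 is the carbonyl carbon of the acetyl group, with its oxygen and its methyl group attached, and those two bonds stay as drawn on both sides. Six bonds change in this step. C2-C5 breaks and C2-C4 forms, so the acetyl group is bonded to a different ring carbon. Both of those bonds lie outside the ring, which keeps its five atoms. C4-C8 drops to a single bond, and C6-C9 drops to a single bond. C5-C9 rises to a double bond, and C8-C6 rises to a double bond. New in the product: C4 is the stereocentre, bearing the acetyl group and its hydrogen, while C5 with its methyl group is now a doubly bonded ring carbon. In this class one molecule passes through the saddle point; level, geometries and harmonic frequencies: B3LYP-D3(BJ)/def2-SVP, gas phase; both barriers count from the reactant at its lowest located minimum. The energy that vibrations keep at absolute zero, the zero-point energy, differs between starting point and saddle point: that difference is added. A correction of -1.3 kcal/mol leads from 24.4 kcal/mol in electronic energy to 23.1 kcal/mol with zero-point energy. In the 145 reactions counted for this class the median correction is -1.0 kcal/mol, four in five from -1.5 kcal/mol to -0.8 kcal/mol. A margin of 0.5 kcal/mol around the electronic barrier less 1.0 kcal/mol took in at least four in five of these reactions: keep it for a further reaction. Here: 23.4 kcal/mol with the median correction, 23.1 kcal/mol by the calculation: 0.3 kcal/mol apart, inside the margin.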